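`Cl[C:5]([CH:8]=[CH2:1])=[CH2:4].CC(C)C(=O)[CH:6]=[CH2:7]`

How high is the barrier of this step, when one saddle point can be quoted as several different numbers? Let us take it patiently, starting from the drawing.

Chlorine sits on C5, and a carbonyl group bearing an isopropyl group sits on C6, in the step `Cl[C:5]([CH:8]=[CH2:1])=[CH2:4].CC(C)C(=O)[CH:6]=[CH2:7]>>CC(C)C(=O)[C@H:6]1[CH2:1][CH:8]=[C:5](Cl)[CH2:4][CH2:7]1`. C5 is bonded to the methylene end C4 and to C8, and C8 carries the other methylene end, C1. C7 is a methylene end joined to C6 by a double bond. The molecule with the chlorine is the diene, with C1 and C4 as its reacting ends, and the ketone reacts through C6 and C7. Two new bonds form, C1-C6 and C4-C7, and they close a ring of six carbons. C8-C5 rises to a double bond, while C1-C8, C5-C4 and C6-C7 each drop to a single bond. The saddle point discussed here is the exo one, with the ketone's carbonyl group s-cis to the C6-C7 double bond.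

The step drawn here, read from left to right, is a Diels-Alder reaction.

From the structures one would expect the chlorine to raise the filled frontier orbital of the diene and the ketone to lower the empty frontier orbital of its partner. The forecaster reasoned that the narrower gap should lower the barrier. The forecaster reasoned that converting pi bonds into new single bonds should release energy, and it reasoned that the lost conjugation should give some of that back.

Now for the numbers. The level is ωB97M-V/def2-TZVP//B3LYP-D3(BJ)/def2-SVP in the gas phase, the energies are given in electronic energy and a barrier is counted from the separated molecules, unless something else is named. The calculation arrives at a 15.3 kcal/mol barrier at ωB97M-V/def2-TZVP//B3LYP-D3(BJ)/def2-SVP in the gas phase, in electronic energy, above the separated molecules. The blind forecast of 21.0 kcal/mol for the barrier in electronic energy above the separated molecules at ωB97M-V/def2-TZVP//B3LYP-D3(BJ)/def2-SVP in the gas phase was 5.7 kcal/mol too high.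

Keep the saddle point and change the kind of energy. Zero-point energy is the vibrational energy a molecule keeps even in its lowest vibrational state. With it included, the saddle point stands at a 17.1 kcal/mol barrier at ωB97M-V/def2-TZVP//B3LYP-D3(BJ)/def2-SVP in the gas phase, in electronic energy with zero-point energy, above the separated molecules. Enthalpy comes next, with a 16.4 kcal/mol barrier at ωB97M-V/def2-TZVP//B3LYP-D3(BJ)/def2-SVP in the gas phase, in enthalpy, above the separated molecules. Free energy then gives a 29.7 kcal/mol barrier at ωB97M-V/def2-TZVP//B3LYP-D3(BJ)/def2-SVP in the gas phase, in free energy (harmonic, 1 atm), above the separated molecules. Another treatment of the low modes yields a 30.8 kcal/mol barrier at ωB97M-V/def2-TZVP//B3LYP-D3(BJ)/def2-SVP in the gas phase, in free energy (low modes after Grimme, 1 atm), above the separated molecules. A change of standard state gives a 27.8 kcal/mol barrier at ωB97M-V/def2-TZVP//B3LYP-D3(BJ)/def2-SVP in the gas phase, in free energy (harmonic, 1 M), above the separated molecules and a 28.9 kcal/mol barrier at ωB97M-V/def2-TZVP//B3LYP-D3(BJ)/def2-SVP in the gas phase, in free energy (low modes after Grimme, 1 M), above the separated molecules.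

Now hold the geometries fixed and change the level. Keeping the structures of the saddle point and of the minima on both sides as B3LYP-D3(BJ)/def2-SVP gave them, the barrier in electronic energy above the separated molecules in the gas phase is 8.5 kcal/mol at B3LYP-D3(BJ)/def2-SVP, 11.5 kcal/mol at B3LYP-D3(BJ)/def2-TZVP, 12.8 kcal/mol at M06-2X/6-311+G(d,p), 6.7 kcal/mol at PBE0-D3(BJ)/def2-SVP and 15.3 kcal/mol at ωB97M-V/def2-TZVP. Taking three of these in turn, going from B3LYP-D3(BJ)/def2-SVP to B3LYP-D3(BJ)/def2-TZVP//B3LYP-D3(BJ)/def2-SVP, in electronic energy in the gas phase, raises the barrier, counted from the separated molecules, by 3.0 kcal/mol. Next, going from B3LYP-D3(BJ)/def2-SVP to M06-2X/6-311+G(d,p)//B3LYP-D3(BJ)/def2-SVP, in electronic energy in the gas phase, raises the barrier, counted from the separated molecules, by 4.3 kcal/mol. Finally, going from B3LYP-D3(BJ)/def2-SVP to PBE0-D3(BJ)/def2-SVP//B3LYP-D3(BJ)/def2-SVP, in electronic energy in the gas phase, lowers the barrier, counted from the separated molecules, by 1.8 kcal/mol.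

That leaves the place where the step leads. The step has a reaction energy of -45.1 kcal/mol at ωB97M-V/def2-TZVP//B3LYP-D3(BJ)/def2-SVP in the gas phase, in electronic energy, between the minima at the two ends of the path. It also has a reaction energy of -42.9 kcal/mol at B3LYP-D3(BJ)/def2-SVP in the gas phase, in electronic energy, between the minima at the two ends of the path. The calculation adds a reaction energy of -48.3 kcal/mol at ωB97M-V/def2-TZVP//B3LYP-D3(BJ)/def2-SVP in the gas phase, in electronic energy, between the separate, relaxed molecules of the two sides. The blind forecast of -40.0 kcal/mol for the reaction energy in electronic energy between the separate, relaxed molecules of the two sides at ωB97M-V/def2-TZVP//B3LYP-D3(BJ)/def2-SVP in the gas phase was 8.3 kcal/mol too high.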